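Look at the alkyne partner. In `c1coc([C:7]#[CH:9])n1` the oxazol-2-yl ring hangs directly on C7, one of the two alkyne carbons, and C9 at the other end carries a hydrogen. In `Brc1ccc([C:7]#[CH:9])cc1` the 4-bromophenyl ring sits on that same C7. The other reactant in both members is `[CH:4]#[N+:8][NH-:3]`, with C4 and N3 as its two ends. Here is the oxazol-2-yl case as drawn: `[CH:4]#[N+:8][NH-:3].c1coc([C:7]#[CH:9])n1>>c1coc(-[c:7]2[cH:4][n:8][nH:3][cH:9]2)n1`. C4-C7 and N3-C9 form in both members, and a five-membered ring closes. The one change in the pair stands on C7, an atom that gains a bond.

The forecaster reasoned that the alkyne's empty orbital would govern the barrier. It reasoned that anything pulling electron density off the triple bond should bring that barrier down. The forecaster expected the 4-bromophenyl group to stay close to neutral toward the alkyne. The forecaster expected the oxazol-2-yl ring to pull harder through its carbon between oxygen and nitrogen. It thought that the five-membered ring would make the alkyne cheaper to bend. The forecaster concluded that the oxazol-2-yl member would have the lower barrier, and it guessed a figure for the gap.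

For the energies that come next, unless the sentence names something else, read every energy as electronic energy at ωB97M-V/def2-TZVP on geometries from B3LYP-D3(BJ)/def2-SVP in the gas phase and every barrier as measured from the separated molecules. The blind forecast that the oxazol-2-yl member would have the lower barrier holds: the barrier in electronic energy above the separated molecules at ωB97M-V/def2-TZVP//B3LYP-D3(BJ)/def2-SVP in the gas phase for the oxazol-2-yl member, 4.8 kcal/mol, is lower than that for the 4-bromophenyl member, 9.6 kcal/mol. On the size of the gap, the blind forecast of 2.0 kcal/mol for the gap by which the oxazol-2-yl member would lie below the other, both barriers taken in electronic energy above the separated molecules at ωB97M-V/def2-TZVP//B3LYP-D3(BJ)/def2-SVP in the gas phase, came out 2.8 kcal/mol too small. The barrier in electronic energy above the separated molecules at ωB97M-V/def2-TZVP//B3LYP-D3(BJ)/def2-SVP in the gas phase of the 4-bromophenyl member lies 4.8 kcal/mol above that of the oxazol-2-yl member.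

Now the transition states. By bond order is meant the Wiberg bond order in the IAO basis, by charge the IAO charge, at B3LYP-D3(BJ)/def2-SVP. How far has each new bond come? C4-C7 and N3-C9 are about equally far along at the transition state of the oxazol-2-yl member, and C4-C7 and N3-C9 are about equally far along at the transition state of the 4-bromophenyl member. The two members are about the same in the share of its change in bond order that C4-C7 has made and the share of its change in bond order that N3-C9 has made, all at the transition state. The transition state is early in both members.

C7 carries the group that was changed, and there the charge on C7 at the transition state of the oxazol-2-yl member, -0.09 e, is more negative than that at the transition state of the 4-bromophenyl member, -0.06 e. At its bonding partner, the charge on C4 at the transition state of the oxazol-2-yl member, -0.11 e, is more positive than that at the transition state of the 4-bromophenyl member, -0.14 e. The other forming bond joins N3 and C9. In the oxazol-2-yl case the calculation has N3 with a charge of -0.37 e at the transition state of the oxazol-2-yl member and C9 with a charge of -0.17 e. In the 4-bromophenyl case it has N3 with a charge of -0.35 e at the transition state of the 4-bromophenyl member and C9 with a charge of -0.19 e.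

Where the step ends, the reaction energy in electronic energy between the separate, relaxed molecules of the two sides at ωB97M-V/def2-TZVP//B3LYP-D3(BJ)/def2-SVP in the gas phase for the 4-bromophenyl member, -110.6 kcal/mol, is higher than that for the oxazol-2-yl member, -117.0 kcal/mol. One more look at the barriers, this time on the geometry's own footing: the barrier in electronic energy above the separated molecules at B3LYP-D3(BJ)/def2-SVP in the gas phase for the 4-bromophenyl member, 7.0 kcal/mol, is higher than that for the oxazol-2-yl member, 2.4 kcal/mol.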